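A: We stand at the reactant end of the path, with every bond as drawn: `C[C:1]1=[C:11](C(F)(F)F)[CH2:7][CH:2]=[CH:10][CH2:6]1>>C[c:1]1[c:11](C(F)(F)F)[cH:7][cH:2][cH:10][cH:6]1.[H][H]`.

B: Read the ring for me.

A: Six carbons. C1 carries the methyl group and C11 the trifluoromethyl group, and a double bond joins these two. C2 and C10 share the second double bond. C7 lies between C11 and C2, C6 between C10 and C1, and each of these two is a methylene carbon. H7 sits on C7, H6 on C6, and each of these carbons holds one further hydrogen.

B: Then the step as a whole.

A: The step drawn here, read from left to right, is a loss of dihydrogen from a cyclohexa-1,4-diene to an arene.

B: Name the bonds that have to change.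

A: H7-C7 breaks, C6-H6 breaks, and H7-H6 forms. The two hydrogens that meet stand on ring carbons that are no neighbours: C2 and C10 lie between C7 and C6 on one side, C11 and C1 on the other.

B: And what is left at the far end?

A: The ring `C[c:1]1[cH:6][cH:10][cH:2][cH:7][c:11]1C(F)(F)F`, with the methyl group still on C1 and the trifluoromethyl group still on C11, beside the molecule `[H][H]`. C7, C2, C10 and C6 each carry one hydrogen there.

B: Now the path, from the reactant end. Take H7 and H6 on C7 and C6.

A: For all that comes, unless something else is named, an energy here is an electronic energy at B3LYP-D3(BJ)/def2-SVP in the gas phase, and a barrier is counted from the minimum at the reactant end of the path. Likewise, bond orders are Wiberg bond orders in the IAO basis. For H7 and H6 on their carbons, at 2% of the stretch of the path in which the bonds change the electronic energy at B3LYP-D3(BJ)/def2-SVP in the gas phase is 20.7 kcal/mol above the minimum at the reactant end of the path, with H7-H6 at 1.62 Å (bond order 0.04), H7-C7 at 1.15 Å (0.87), C6-H6 at 1.15 Å (0.86).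

B: Where does the transition state lie?

A: The transition state lies at 36% of the stretch of the path in which the bonds change.

B: How high is it?

A: The calculation finds a barrier in electronic energy above the minimum at the reactant end of the path at B3LYP-D3(BJ)/def2-SVP in the gas phase that comes to 46.0 kcal/mol. Beside it stands a barrier in electronic energy above the minimum at the reactant end of the path at ωB97M-V/def2-TZVP//B3LYP-D3(BJ)/def2-SVP in the gas phase that comes to 49.8 kcal/mol.

B: How far have the three bonds come there?

A: The three forming and breaking bonds have made 48% of their change in bond order at the transition state, on average: by that measure (under 40% early, over 60% late) it is central; where it lies on the way, in per cent of the stretch, is another measure.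

B: Do C6-H6 and H7-C7 change together, or one after the other?

A: Along the path C6-H6 and H7-C7 change together. C6-H6 and H7-C7 are about equally far along at the transition state.

B: And further along, where do H7, H6, C7 and C6 stand?

A: At 95% of the stretch of the path in which the bonds change the electronic energy at B3LYP-D3(BJ)/def2-SVP in the gas phase is 22.3 kcal/mol above the minimum at the reactant end of the path, with H7-H6 at 0.77 Å (bond order 0.93), H7-C7 at 2.10 Å (0.05), C6-H6 at 2.10 Å (0.05). The point at 95% of that stretch is not the path's end: its energy stands 25.2 kcal/mol above the minimum at the product end of the path. The step has a reaction energy in electronic energy between the minima at the two ends of the path at B3LYP-D3(BJ)/def2-SVP in the gas phase that comes to -2.9 kcal/mol.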